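Swap the aryl group on the very carbon that receives boron for a different ring: does the barrier to the boron shift move, and by how much? Take the 4-bromophenyl member first, `Brc1ccc(/[CH:3]=[CH:9]/[CH2:6][B:7]2OCCO2)cc1>>Brc1ccc([C@H:3]([CH:9]=[CH2:6])[B:7]2OCCO2)cc1`. Boron, B7, starts on C6 and ends on C3, and the three-carbon chain stays in one piece. B7-C3 forms and B7-C6 breaks in the same step. C6-C9 rises to a double bond, and C9-C3 drops to a single bond. The 2-furyl member carries the same labels on its reacting atoms, `c1coc(/[CH:3]=[CH:9]/[CH2:6][B:7]2OCCO2)c1>>c1coc([C@H:3]([CH:9]=[CH2:6])[B:7]2OCCO2)c1`.

The 4-bromophenyl group is a six-membered carbon ring with bromine opposite its point of attachment. The 2-furyl group is a five-membered ring with one oxygen, attached through the carbon next to that oxygen. Both rings stand on C3, and C3 is an atom that gains a bond in this step. The change therefore sits directly on a reacting atom, and the five-membered ring on boron stays as it was.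

Three things are open. Does the barrier move, and in which direction? What happens at the transition state to B7-C3, the bond at the changed carbon? And what happens to B7-C6, at the other end of the chain?

For the energies, barriers are counted from the reactant at its lowest located minimum; unless something else is named they are given in electronic energy, in the gas phase, at ωB97M-V/def2-TZVP//B3LYP-D3(BJ)/def2-SVP. Between the two rings, from the 4-bromophenyl member to the 2-furyl member the barrier in electronic energy above the reactant at its lowest located minimum at ωB97M-V/def2-TZVP//B3LYP-D3(BJ)/def2-SVP in the gas phase goes up by 1.5 kcal/mol, from 40.5 kcal/mol to 42.0 kcal/mol.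

Now to the transition states, where boron is bound to neither carbon in the way it is in a drawn structure. For this part, the charges are IAO charges and the bond orders are of Wiberg's kind, in the IAO basis, at B3LYP-D3(BJ)/def2-SVP. On the reaction path, the transition state is central in both members. Start at C3, where the swap was made, and set its bond to boron beside the one to C6. With the 4-bromophenyl group in place, B7-C3 at the transition state of the 4-bromophenyl member, 1.83 Å, is shorter than B7-C6, 1.92 Å. With the 2-furyl group in place, B7-C3 at the transition state of the 2-furyl member, 1.84 Å, is shorter than B7-C6, 1.94 Å. Setting the two structures side by side, The two members are about the same in the B7-C3 distance, the B7-C6 distance, the charge on B7, the charge on C6 and the charge on C3, all at the transition state.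

Where does the step end? The 4-bromophenyl member comes to a reaction energy of 4.5 kcal/mol in electronic energy between the separate, relaxed molecules of the two sides at ωB97M-V/def2-TZVP//B3LYP-D3(BJ)/def2-SVP in the gas phase for the 4-bromophenyl member. The 2-furyl member comes to a reaction energy of 5.5 kcal/mol in electronic energy between the separate, relaxed molecules of the two sides at ωB97M-V/def2-TZVP//B3LYP-D3(BJ)/def2-SVP in the gas phase for the 2-furyl member.

One more view of the barriers comes from the method that produced the geometries: the barrier in electronic energy above the reactant at its lowest located minimum at B3LYP-D3(BJ)/def2-SVP in the gas phase for the 4-bromophenyl member, 42.0 kcal/mol, is lower than that for the 2-furyl member, 43.6 kcal/mol.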